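Start with what is drawn in `CCO[C:1](=[CH2:8])[CH2:7][O:4][C:3](OC)=[CH2:5]`. C1 carries an ethoxy group and a terminal methylene, C8, and is joined through the methylene C7 to the oxygen O4. O4 in turn sits on C3, which bears a methoxy group and its own terminal methylene, C5. The chain C8, C1, C7, O4, C3, C5 therefore has a double bond at each end and an oxygen inside it.

To reach `CCO[C:1]([CH2:8][CH2:5][C:3](OC)=[O:4])=[CH2:7]`, the two methylene ends join: C5-C8 forms. At the other side of the chain O4-C7 breaks. The bonds between them change as well. C3-O4 rises to a double bond, the carbonyl of a methyl ester. C7-C1 rises to a double bond, which leaves C1 as part of a new enol ether. C5-C3 drops to a single bond, and C1-C8 drops to a single bond. At the saddle point the reacting atoms form a ring of six atoms, in a chair shape.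

The geometries of the saddle point and of the minima on both sides come from B3LYP-D3(BJ)/def2-SVP in the gas phase. How high is the barrier there, and what do the other levels make of it on these same structures? A word on conventions comes before any energy: what follows is electronic energy at B3LYP-D3(BJ)/def2-SVP in the gas phase wherever nothing else is named, with each barrier counted from the reactant at its lowest located minimum.

For the rearrangement of this molecule, keeping the structures of the saddle point and of the minima on both sides as B3LYP-D3(BJ)/def2-SVP gave them, the barrier in electronic energy above the reactant at its lowest located minimum in the gas phase is 24.9 kcal/mol at B3LYP-D3(BJ)/def2-SVP, 28.4 kcal/mol at PBE0-D3(BJ)/def2-SVP, 30.8 kcal/mol at ωB97M-V/def2-TZVP and 31.6 kcal/mol at ωB97X-D/def2-SVP.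

What does the reaction itself yield in energy? The optimisation level has a -37.1 kcal/mol reaction energy in electronic energy between the separate, relaxed molecules of the two sides at B3LYP-D3(BJ)/def2-SVP in the gas phase. The next level returns a -38.4 kcal/mol reaction energy in electronic energy between the separate, relaxed molecules of the two sides at PBE0-D3(BJ)/def2-SVP//B3LYP-D3(BJ)/def2-SVP in the gas phase. Then comes a -37.9 kcal/mol reaction energy in electronic energy between the separate, relaxed molecules of the two sides at ωB97M-V/def2-TZVP//B3LYP-D3(BJ)/def2-SVP in the gas phase. The remaining one yields a -38.9 kcal/mol reaction energy in electronic energy between the separate, relaxed molecules of the two sides at ωB97X-D/def2-SVP//B3LYP-D3(BJ)/def2-SVP in the gas phase.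

Now the shifts of the barrier against the geometry's own level, in that order. In electronic energy in the gas phase, the change from B3LYP-D3(BJ)/def2-SVP to PBE0-D3(BJ)/def2-SVP//B3LYP-D3(BJ)/def2-SVP raises the barrier, counted from the reactant at its lowest located minimum, by 3.5 kcal/mol. In electronic energy in the gas phase, the change from B3LYP-D3(BJ)/def2-SVP to ωB97M-V/def2-TZVP//B3LYP-D3(BJ)/def2-SVP raises the barrier, counted from the reactant at its lowest located minimum, by 5.9 kcal/mol. In electronic energy in the gas phase, the change from B3LYP-D3(BJ)/def2-SVP to ωB97X-D/def2-SVP//B3LYP-D3(BJ)/def2-SVP raises the barrier, counted from the reactant at its lowest located minimum, by 6.8 kcal/mol.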